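Start with what you can read straight off the drawing. In `C[N-:1][N+:3]#[C:6]C(F)(F)F` the terminal nitrogen N1 carries a methyl group and the formal negative charge, its neighbour N3 carries the formal positive charge, and C6, at the other end of the chain, carries the trifluoromethyl group. In `CC[C:5]#[CH:9]` the triple bond joins C5, which bears the ethyl group, to C9, which bears a hydrogen. So each molecule offers two ends, and you can see the fork at once. What are the two ways of joining them?

Either C6 meets C9 and N1 meets C5, or C6 meets C5 and N1 meets C9. On one path, the substituted carbon at nitrogen path, the new bonds are C6-C9 and N1-C5, and the product is `CC[c:5]1[cH:9][c:6](C(F)(F)F)[n:3][n:1]1C`, with the ethyl group on the ring carbon beside the methylated N1. On the other path, the substituted carbon at carbon path, the new bonds are C6-C5 and N1-C9, and the product is `CCc1cn(C)nc1C(F)(F)F`, with the ethyl group on the ring carbon beside the one that holds the trifluoromethyl group. Each product holds a ring of five atoms.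

Which way would you bet from the structures alone? The forecaster reasoned that the trifluoromethyl group would leave the first molecule electron-poor. It reasoned that the empty orbital of that molecule would have its large lobe on C6. It thought that the filled orbital of the alkyne would lean toward C9. The best overlap should then pair C6 with C9, and N1 would be left to bond with C5. It argued that the ethyl group on C5 would cost more beside the trifluoromethyl group on C6 than beside the methyl group on N1. The forecaster expected that the path with C6-C9 and N1-C5 would have the lower barrier.

For the energies, the level is ωB97M-V/def2-TZVP//B3LYP-D3(BJ)/def2-SVP in the gas phase and the energies are given in electronic energy, unless something else is named; a barrier is counted from the separated molecules. On the two barriers, the blind forecast that the substituted carbon at nitrogen path would have the lower barrier does not hold: the barrier in electronic energy above the separated molecules at ωB97M-V/def2-TZVP//B3LYP-D3(BJ)/def2-SVP in the gas phase on the substituted carbon at carbon path, 9.0 kcal/mol, and that on the substituted carbon at nitrogen path, 8.0 kcal/mol, are about the same.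

Now walk along each path to its transition state. On both paths the reacting atoms form a ring of five atoms at that point. What do the forming bonds look like on the substituted carbon at nitrogen path? The optimised saddle point has lengths of 2.28 Å for C6-C9 and 2.59 Å for N1-C5 at the transition state of the substituted carbon at nitrogen path. How far have those bonds come? To answer, note that the bond orders are of Wiberg's kind, in the IAO basis, at B3LYP-D3(BJ)/def2-SVP. The two forming bonds have made 14% of their change in bond order on average at the transition state of the substituted carbon at nitrogen path.

Then cross to the substituted carbon at carbon path, with its own pair of bonds. Its saddle point has lengths of 2.34 Å for C6-C5 and 2.46 Å for N1-C9 at the transition state of the substituted carbon at carbon path. The two forming bonds have made 16% of their change in bond order on average.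

Set the two barriers side by side. The barrier in electronic energy above the separated molecules at ωB97M-V/def2-TZVP//B3LYP-D3(BJ)/def2-SVP in the gas phase of the substituted carbon at nitrogen path and that of the substituted carbon at carbon path lie 1.0 kcal/mol apart, which counts as about the same. Can you name a winner? The substituted carbon at nitrogen path and the substituted carbon at carbon path lie too close to name a winner.

Look next at how the two saddle points make their pairs of bonds. The synchronicity at the transition state of the substituted carbon at nitrogen path, 0.80, is smaller than that at the transition state of the substituted carbon at carbon path, 0.92. Take the pair on the substituted carbon at carbon path by itself: at the transition state of the substituted carbon at carbon path, C6-C5 and N1-C9 are about equally far along. And where does each transition state stand on its path? The transition state is early in both paths.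

Now go on to the products. How do the two reactions compare from end to end? The reaction energy in electronic energy between the separate, relaxed molecules of the two sides at ωB97M-V/def2-TZVP//B3LYP-D3(BJ)/def2-SVP in the gas phase on the substituted carbon at nitrogen path, -118.5 kcal/mol, is lower than that on the substituted carbon at carbon path, -116.4 kcal/mol.

What does the method behind the geometries give for the same two barriers? The barrier in electronic energy above the separated molecules at B3LYP-D3(BJ)/def2-SVP in the gas phase on the substituted carbon at carbon path, 4.1 kcal/mol, and that on the substituted carbon at nitrogen path, 3.5 kcal/mol, are about the same.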